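Which bonds change in this step, and what margin do I keep for a further step of its kind?

Start with the drawing, `CC(=O)[C:6]#[N+:1][O-:2].c1cncc([C:9]#[CH:3])c1>>CC(=O)[c:6]1[n:1][o:2][cH:3][c:9]1-c1cccnc1`. An acetyl group sits on C6, the carbon bonded to N1, and a pyridine ring sits on C9, the inner carbon of the alkyne, attached through a ring carbon one atom away from the ring nitrogen. C3, the terminal carbon of the alkyne, carries one hydrogen. In the first molecule, N1 bears a positive formal charge and O2 a negative one.

The step drawn here, read from left to right, is a 1,3-dipolar cycloaddition of a nitrile oxide to an alkyne.

Two bonds form: C6-C9, which joins the carbon with the acetyl group to the carbon with the pyridine ring, and O2-C3, which joins the oxygen to the terminal carbon. C6-N1 and C9-C3, each triple in the reactants, are double in a Kekulé drawing of the product. That product is an isoxazole, with C6, N1, O2, C3 and C9 making up its ring of five atoms, and N1 and O2 carry no formal charge there.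

The zero of every barrier is the separated molecules; no structure was relaxed in a solvent model: each such model acts on the gas-phase geometries as they are; the barriers told here are electronic energies, all at B3LYP-D3(BJ)/def2-SVP. This step has a barrier of 10.6 kcal/mol in the gas phase and one of 12.3 kcal/mol in a conductor-like polarizable continuum model of acetonitrile, and the shift is +1.7 kcal/mol. With 285 steps of this class counted, this change of medium moves the barrier by +2.0 kcal/mol in the median; +1.1 kcal/mol to +2.9 kcal/mol covers eight of ten steps; this step is one of the counted; it lies within that span. For a further step that belongs to this class, to get the barrier in the conductor-like model of acetonitrile, add 2.0 kcal/mol to the one in the gas phase, plus or minus 0.9 kcal/mol, the span's greatest distance from the median; such a margin leaves the continuum model's own error aside. For the step at hand, 10.6 kcal/mol plus 2.0 kcal/mol gives 12.6 kcal/mol; computed in the conductor-like model of acetonitrile, the barrier is 12.3 kcal/mol, and that leaves 0.3 kcal/mol, inside the margin; with nothing added the gap would be 1.7 kcal/mol.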